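`C/[CH:7]=[C:8](/O)[C@@H:6](C)[CH:5]=O`

Let us draw the ring in which the bonds change: at the saddle point the reacting atoms C5, C6, C8 and C7 form a ring of four atoms. We start from `C/[CH:7]=[C:8](/O)[C@@H:6](C)[CH:5]=O` and we end at `C[C@@H:7]([CH:5]=O)/[C:8](O)=[CH:6]/C`. C5 is the carbon of the aldehyde group. In the reactant it hangs on C6, the carbon that also carries a methyl group and a hydrogen. C6 is joined to C8, the carbon with the hydroxyl group, and C8 is doubly bonded to C7, which carries the other methyl group.

What has to happen, then? The aldehyde group walks across the three-carbon unit. C5-C7 forms, and C6-C5 breaks. The double bond moves the other way along the chain: C6-C8 rises to a double bond, and C8-C7 drops to a single bond. C8 keeps its hydroxyl group throughout and stays in the middle. In the product C7 is the carbon with four different neighbours, and C6 is the alkene end.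

Before we put any energy on the board we fix our convention: the level is B3LYP-D3(BJ)/def2-SVP in the gas phase and the energies are given in electronic energy, unless something else is named; a barrier is counted from the minimum at the reactant end of the path. The saddle point and the minima on both sides of it were optimised there, and each further level is a single point on those structures.

Now the questions we want on the board. How high is the climb for moving a whole aldehyde group through a ring of this size? And how does that number differ when we name another level?

We take the shifts one level at a time, beginning with the one that has the same basis set: in electronic energy in the gas phase, the change from B3LYP-D3(BJ)/def2-SVP to B3LYP/def2-SVP//B3LYP-D3(BJ)/def2-SVP moves the barrier, counted from the minimum at the reactant end of the path, by 0.3 kcal/mol, which counts as about the same. Next comes the level with the triple-zeta basis set: in electronic energy in the gas phase, the change from B3LYP-D3(BJ)/def2-SVP to M06-2X/def2-TZVP//B3LYP-D3(BJ)/def2-SVP raises the barrier, counted from the minimum at the reactant end of the path, by 1.9 kcal/mol. For the remaining level on our list, in electronic energy in the gas phase, the change from B3LYP-D3(BJ)/def2-SVP to ωB97M-V/def2-TZVP//B3LYP-D3(BJ)/def2-SVP raises the barrier, counted from the minimum at the reactant end of the path, by 3.0 kcal/mol.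

With the shifts written down, we can put the barriers themselves beside them, in the same order. At the geometry's own level we write a barrier of 47.5 kcal/mol in electronic energy above the minimum at the reactant end of the path at B3LYP-D3(BJ)/def2-SVP in the gas phase. The single point beside it yields a barrier of 47.8 kcal/mol in electronic energy above the minimum at the reactant end of the path at B3LYP/def2-SVP//B3LYP-D3(BJ)/def2-SVP in the gas phase. Under that we note a barrier of 49.4 kcal/mol in electronic energy above the minimum at the reactant end of the path at M06-2X/def2-TZVP//B3LYP-D3(BJ)/def2-SVP in the gas phase. The bottom line of this column is a barrier of 50.5 kcal/mol in electronic energy above the minimum at the reactant end of the path at ωB97M-V/def2-TZVP//B3LYP-D3(BJ)/def2-SVP in the gas phase.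

One question is left: where does the product end of the path lie against the reactant end? The geometry's own level has a -4.6 kcal/mol reaction energy in electronic energy between the minima at the two ends of the path at B3LYP-D3(BJ)/def2-SVP in the gas phase. Beside it stands a -4.9 kcal/mol reaction energy in electronic energy between the minima at the two ends of the path at B3LYP/def2-SVP//B3LYP-D3(BJ)/def2-SVP in the gas phase. Then we write a -4.1 kcal/mol reaction energy in electronic energy between the minima at the two ends of the path at M06-2X/def2-TZVP//B3LYP-D3(BJ)/def2-SVP in the gas phase. The column closes with a -4.1 kcal/mol reaction energy in electronic energy between the minima at the two ends of the path at ωB97M-V/def2-TZVP//B3LYP-D3(BJ)/def2-SVP in the gas phase.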